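`CC(=O)Nc1c[c:8]([O:9][CH2:10][CH:6]=[CH2:2])[cH:11][cH:3][cH:5]1`

How high is the barrier of this step, when one saddle point seems to come with several numbers?

Several correct numbers can belong to one saddle point, so let us build up to them from the structures. Start with what is drawn. An allyl chain hangs on oxygen O9, and O9 sits on ring carbon C8. Next to C8 stands C11, which carries a hydrogen, and the ring carbon para to C11 bears the acetamido group. The reaction as drawn is `CC(=O)Nc1c[c:8]([O:9][CH2:10][CH:6]=[CH2:2])[cH:11][cH:3][cH:5]1>>CC(=O)NC1=C[C:8](=[O:9])[C@H:11]([CH2:2][CH:6]=[CH2:10])[CH:3]=[CH:5]1`. The new bond C11-C2 forms and O9-C10 breaks in the same step. C8-O9 rises to a double bond, C10-C6 rises to a double bond and C6-C2 drops to a single bond. As drawn, from left to right, this step is a Claisen-type [3,3]-sigmatropic rearrangement of an allyl vinyl or allyl aryl ether, sulfide or amine. At the saddle point six of the labelled atoms form a ring, lying roughly as in the boat form of cyclohexane.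

What could one say before any calculation? The forecaster reasoned from a plain allyl phenyl ether as its baseline. It thought the boat should add to that climb. The forecaster argued that the nitrogen of the acetamido group should push electron density to C11 and that this should ease the climb. The forecaster reasoned that a strong carbonyl and a new carbon-carbon bond should pay for the lost benzene ring. It expected the amide nitrogen to conjugate through the remaining diene onto the carbonyl, and it judged that this should leave the step downhill.

Now for figures, and a convention comes first: unless something else is named, an energy here is an electronic energy at ωB97M-V/def2-TZVP on geometries from B3LYP-D3(BJ)/def2-SVP in the gas phase and a barrier is counted from the minimum at the reactant end of the path. The calculation finds a barrier of 43.6 kcal/mol at ωB97M-V/def2-TZVP//B3LYP-D3(BJ)/def2-SVP in the gas phase, in electronic energy, above the minimum at the reactant end of the path. Concerning that climb, the blind forecast of 33.0 kcal/mol for the barrier in electronic energy above the minimum at the reactant end of the path at ωB97M-V/def2-TZVP//B3LYP-D3(BJ)/def2-SVP in the gas phase turned out 10.6 kcal/mol too low.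

Now keep those same structures and change only the method. Keeping the structures of the saddle point and of the minima on both sides as B3LYP-D3(BJ)/def2-SVP gave them, the barrier in electronic energy above the minimum at the reactant end of the path in the gas phase is 36.5 kcal/mol at B3LYP-D3(BJ)/def2-SVP, 45.6 kcal/mol at M06-2X/6-31G(d), 38.5 kcal/mol at PBE0-D3(BJ)/def2-TZVP, 41.9 kcal/mol at ωB97X-D/6-311+G(d,p) and 43.6 kcal/mol at ωB97M-V/def2-TZVP. Take the shifts one at a time, each against the method that made the geometries. From B3LYP-D3(BJ)/def2-SVP to PBE0-D3(BJ)/def2-TZVP//B3LYP-D3(BJ)/def2-SVP the barrier, counted from the minimum at the reactant end of the path, rises by 2.0 kcal/mol; both barriers are in electronic energy in the gas phase. Next, from B3LYP-D3(BJ)/def2-SVP to ωB97X-D/6-311+G(d,p)//B3LYP-D3(BJ)/def2-SVP the barrier, counted from the minimum at the reactant end of the path, rises by 5.4 kcal/mol; both barriers are in electronic energy in the gas phase. The third comparison is this: from B3LYP-D3(BJ)/def2-SVP to M06-2X/6-31G(d)//B3LYP-D3(BJ)/def2-SVP the barrier, counted from the minimum at the reactant end of the path, rises by 9.1 kcal/mol; both barriers are in electronic energy in the gas phase.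

The continuum media come after that. The barrier, counted from the minimum at the reactant end of the path, falls by 1.7 kcal/mol on the way from the gas phase into a conductor-like polarizable continuum model of acetonitrile, at B3LYP-D3(BJ)/def2-SVP, in electronic energy. With the second model of that solvent, the barrier, counted from the minimum at the reactant end of the path, falls by 1.1 kcal/mol on the way from the gas phase into the SMD (solvation model based on density) continuum model of acetonitrile, at B3LYP-D3(BJ)/def2-SVP, in electronic energy. Toluene is the other solvent on our list. The barrier, counted from the minimum at the reactant end of the path, moves by 0.9 kcal/mol on the way from the gas phase into a conductor-like polarizable continuum model of toluene, at B3LYP-D3(BJ)/def2-SVP, in electronic energy: the two values count as about the same. Its second model completes the set: the barrier, counted from the minimum at the reactant end of the path, moves by 0.7 kcal/mol on the way from the gas phase into the SMD (solvation model based on density) continuum model of toluene, at B3LYP-D3(BJ)/def2-SVP, in electronic energy: the two values count as about the same.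

That leaves the question of where the step leads. The step ends with a 7.9 kcal/mol reaction energy at ωB97M-V/def2-TZVP//B3LYP-D3(BJ)/def2-SVP in the gas phase, in electronic energy, between the minima at the two ends of the path. The same two minima show an 8.7 kcal/mol reaction energy at B3LYP-D3(BJ)/def2-SVP in the gas phase, in electronic energy, between the minima at the two ends of the path. The blind forecast of -6.0 kcal/mol for the reaction energy in electronic energy between the minima at the two ends of the path at ωB97M-V/def2-TZVP//B3LYP-D3(BJ)/def2-SVP in the gas phase turned out 13.9 kcal/mol too low.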